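`C[C:3]1=[CH:4][C@@H:5](C)[N:1]=[N:7][CH2:6]1>>C[C:3](/[CH:4]=[CH:5]/C)=[CH2:6].[N:1]#[N:7]`

`C[C@@H:5]1[CH:4]=[C:3](C(F)(F)F)[CH2:6][N:7]=[N:1]1>>C/[CH:5]=[CH:4]/[C:3](C(F)(F)F)=[CH2:6].[N:7]#[N:1]`

Read from left to right, both reactions drawn here are of one class: each is a retro-Diels-Alder loss of dinitrogen from a 3,6-dihydropyridazine to a diene.

The methyl member and the trifluoromethyl member share a six-membered ring of four carbon atoms and two nitrogen atoms, with one carbon-carbon double bond and one nitrogen-nitrogen double bond. Around this ring, N1 is double-bonded to N7, N7 is bonded to the methylene carbon C6, C6 to C3, C3 is double-bonded to C4, C4 is bonded to C5, and C5 is bonded back to N1. C5 carries a hydrogen and a methyl group in both reactants. Two bonds break, C5-N1 and C6-N7. C5-C4 and C3-C6 each rise to a double bond, C4-C3 drops to a single bond, and N7-N1 rises to a triple bond. The one group changed stands on C3: a methyl group in the methyl member, a trifluoromethyl group in the trifluoromethyl member. No bond to C3 breaks. C3 is directly bonded to C6, an atom of the breaking C6-N7 bond, and it lies two bonds from C5 by way of C4. The products are dinitrogen, formed from N1 and N7, and an open-chain diene that keeps the group on C3.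

The geometries come from B3LYP-D3(BJ)/def2-SVP for both levels; the barriers are told in electronic energy, in the gas phase; a gap is called only where it is larger than 1.0 kcal/mol; both members' barriers are counted from the reactant at its lowest located minimum. At M06-2X/def2-TZVP one finds a barrier of 12.2 kcal/mol for the methyl member and of 10.7 kcal/mol for the trifluoromethyl member, a gap of 1.5 kcal/mol with the trifluoromethyl member as the lower. For the methyl member the barrier at ωB97M-V/def2-TZVP is 13.3 kcal/mol, for the trifluoromethyl member it is 11.9 kcal/mol; between the two lies a gap of 1.4 kcal/mol, the trifluoromethyl member being the lower. Going from M06-2X/def2-TZVP to ωB97M-V/def2-TZVP, the barrier of the methyl member moves by +1.1 kcal/mol, that of the trifluoromethyl member by +1.2 kcal/mol; the gap, the trifluoromethyl member's barrier less the methyl member's, goes from -1.5 kcal/mol to -1.4 kcal/mol: a move of 0.1 kcal/mol. Among 315 counted pairs that 253 reactions of the class form, the sizes of the moves have these medians: 1.1 kcal/mol for a barrier, 0.2 kcal/mol for a gap; for eight of ten gaps the move is 0.3 kcal/mol or less; of the 146 pairs whose gap is called at M06-2X/def2-TZVP, the order is kept at ωB97M-V/def2-TZVP by 133, turned round by none and too close to call for 13; the count holds this pair too. If a further pair of this class is in question, carry the gap over from M06-2X/def2-TZVP to ωB97M-V/def2-TZVP unchanged and allow 0.3 kcal/mol, which covers eight cases of ten; the barriers themselves move at least twice as far: 1.1 kcal/mol in the median against 0.2 kcal/mol; these numbers leave aside how near either level comes to the truth. Here the gap moves by 0.1 kcal/mol and so lies within the 0.3 kcal/mol that eight of ten keep; the order of the two holds, with the trifluoromethyl member the lower at M06-2X/def2-TZVP as at ωB97M-V/def2-TZVP.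

How often such an estimate holds was counted on some computed cases of the class; for further cases it may hold less often.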